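Notes to self on the allyl aryl ether step, `CC[c:11]1[cH:10][cH:9][cH:5][c:2]([O:12][CH2:6][CH:4]=[CH2:3])[cH:8]1>>CC[C:11]1=[CH:8][C:2](=[O:12])[C@@H:5]([CH2:3][CH:4]=[CH2:6])[CH:9]=[CH:10]1`.

Start from the drawing. In `[CH2:3]=[CH:4][CH2:6][O:12][c:2]1[cH:5][cH:9][cH:10][c:11](CC)[cH:8]1` the ether oxygen O12 sits on ring carbon C2 and carries the allyl chain C6, C4, C3, with C3 as the terminal methylene end. C2 has two ring neighbours that bear hydrogen, C5 and C8. The ethyl group sits on C11, which is joined to C8 and C10. The carbon that reacts is C5, the neighbour of C2 on the side away from the ethyl-bearing carbon.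

Bond bookkeeping against `[CH2:6]=[CH:4][CH2:3][C@H:5]1[CH:9]=[CH:10][C:11](CC)=[CH:8][C:2]1=[O:12]`: C5-C3 forms and O12-C6 breaks. C2-O12 rises to a double bond, which gives the ketone, and C6-C4 rises to a double bond, while C4-C3 drops to a single bond. The allyl chain therefore ends up attached through its other end. C5 now carries four substituents and is a stereocentre, and the product ring is drawn as a cyclohexadienone.

At the saddle point six of the labelled atoms, C5, C2, O12, C6, C4 and C3, form a ring, and its shape is a chair. The changes along C9, C10, C11 and C8 lie outside that ring.

Convention for everything below: the level is B3LYP-D3(BJ)/def2-SVP in the gas phase and the energies are given in electronic energy, unless something else is named; a barrier is counted from the reactant at its lowest located minimum.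

Geometries were optimised at that level alone; each other level is a single point on them. What does going to each of the other levels do to the barrier, and by how much?

Same method with the other basis set: set against B3LYP-D3(BJ)/def2-SVP, B3LYP-D3(BJ)/def2-TZVP//B3LYP-D3(BJ)/def2-SVP lowers the barrier, counted from the reactant at its lowest located minimum, by 2.2 kcal/mol, both in electronic energy in the gas phase. Next level in my list: set against B3LYP-D3(BJ)/def2-SVP, M06-2X/6-31G(d)//B3LYP-D3(BJ)/def2-SVP raises the barrier, counted from the reactant at its lowest located minimum, by 7.1 kcal/mol, both in electronic energy in the gas phase. And for the remaining one, set against B3LYP-D3(BJ)/def2-SVP, ωB97X-D/6-311+G(d,p)//B3LYP-D3(BJ)/def2-SVP raises the barrier, counted from the reactant at its lowest located minimum, by 4.4 kcal/mol, both in electronic energy in the gas phase.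

Now the barriers themselves, in the same order of levels: with the saddle point and the minima on both sides kept as optimised at B3LYP-D3(BJ)/def2-SVP, the barrier in electronic energy above the reactant at its lowest located minimum in the gas phase comes to 33.8 kcal/mol at B3LYP-D3(BJ)/def2-SVP, 31.7 kcal/mol at B3LYP-D3(BJ)/def2-TZVP, 40.9 kcal/mol at M06-2X/6-31G(d) and 38.2 kcal/mol at ωB97X-D/6-311+G(d,p).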